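In `CC(=O)c1ccc([C@:5]2(C)[CH2:1][C:6](=O)[O:3]2)cc1>>CC(=O)c1ccc([C:5](C)=[O:3])cc1.O=[C:6]=[CH2:1]`, the bonds that have to change are C1-C5, O3-C6, C1-C6 and C5-O3. As drawn, from left to right, this step is a [2+2] cycloreversion of a beta-lactone to a ketene and a carbonyl compound.

The reactant holds one four-membered ring: C5 is bonded to C1 and O3, and C6 stands between C1 and O3. C1 is a methylene carbon with two hydrogens. C6 is the carbonyl carbon of the lactone; it bears an exocyclic oxygen by a double bond and is singly bonded to the ring oxygen O3. C5 is a quaternary carbon, a stereocentre as drawn, and carries four different groups: the ring atoms C1 and O3, a methyl group and a benzene ring. That benzene ring carries an acetyl group para to C5. Neither the acetyl group nor the benzene ring has a bond among those that change.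

Two bonds of the four-membered ring break: C1-C5 and O3-C6. The other two ring bonds remain, and each gains in order: C1-C6 rises to a double bond, and C5-O3 rises to a double bond. The ring thereby comes apart into two molecules. One is ketene, `[CH2:1]=[C:6]=O`, in which C1 keeps its two hydrogens and C6 its exocyclic oxygen, with C6 now doubly bonded to both neighbours. The other is the diketone `CC(=O)c1ccc([C:5](C)=[O:3])cc1`, in which C5 is a carbonyl carbon bearing the methyl group and the benzene ring, and O3 is its carbonyl oxygen. Two acetyl groups now stand para to each other on the benzene ring, and this molecule holds no stereocentre.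

Gas phase, electronic energies, barriers from the reactant at its lowest located minimum; the geometries come from B3LYP-D3(BJ)/def2-SVP. -0.9 kcal/mol: by so much this step's barrier moves from B3LYP/def2-SVP, 48.3 kcal/mol, to B3LYP-D3(BJ)/def2-SVP, 47.4 kcal/mol. The class's own record, 164 steps computed alike: a median move of -0.6 kcal/mol, eight of ten from -1.1 kcal/mol to 0.0 kcal/mol: this step lies inside that span. What to allow for on a next step of this class computed alike: 0.6 kcal/mol around the barrier at B3LYP/def2-SVP with the class's median added, as in eight of ten or more of these steps. On this step itself 48.3 kcal/mol with the median added gives 47.7 kcal/mol, 0.3 kcal/mol from the 47.4 kcal/mol at B3LYP-D3(BJ)/def2-SVP: within that allowance; taken as it is, the barrier at B3LYP/def2-SVP misses that at B3LYP-D3(BJ)/def2-SVP by 0.9 kcal/mol; this step is itself among the 164 steps counted. B3LYP-D3(BJ)/def2-SVP puts this step's barrier too low: on the same geometries ωB97M-V/def2-TZVP gives 54.5 kcal/mol.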